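What sits on the reacting atoms? In the ester `C[CH2:2][C@H:8](C(F)(F)F)[O:4][C:1](C)=[O:3]`, C8 carries four different groups: a hydrogen, a trifluoromethyl group, the acetate oxygen O4 and the neighbouring carbon C2. C2 is a methylene carbon that bears a methyl group, H2 and one further hydrogen. O4 is bonded to C1, and C1 carries a methyl group and the doubly bonded O3. The other starting structure, `C[CH2:2][C@@H:8](C(F)(F)F)[O:4][C:1](C)=[O:3]`, has the same connections and the opposite configuration at C8. The two are mirror images, and either enantiomer can take either of the paths below, so the hand drawn for each path is arbitrary.

Which bonds must change? The reaction is drawn as `C[CH2:2][C@H:8](C(F)(F)F)[O:4][C:1](C)=[O:3]>>C/[CH:2]=[CH:8]/C(F)(F)F.C[C:1](=[O:4])[OH:3]` on one path and as `C[CH2:2][C@@H:8](C(F)(F)F)[O:4][C:1](C)=[O:3]>>C/[CH:2]=[CH:8]\C(F)(F)F.C[C:1](=[O:4])[OH:3]` on the other. On both, H2-O3 forms, H2-C2 breaks and C8-O4 breaks. C2-C8 rises to a double bond, O4-C1 rises to a double bond and C1-O3 drops to a single bond. At the transition state the reacting atoms H2, O3, C1, O4, C8 and C2 form a ring of six atoms.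

How, then, do the paths differ? They differ by name and by alkene. The E-alkene path leads to `C/[CH:2]=[CH:8]/C(F)(F)F` and the Z-alkene path leads to `C/[CH:2]=[CH:8]\C(F)(F)F`, and both release `CC(=O)O`. In the E-alkene the methyl group on C2 and the trifluoromethyl group on C8 stand on opposite sides of the double bond. In the Z-alkene they stand on the same side.

What would the structures alone lead one to expect? The forecaster reasoned that the two mirror-image reactants would be identical in energy. It thought that the electronic effects would be the same on both paths. On the Z-alkene path the methyl and trifluoromethyl groups should be forced toward a cis, roughly eclipsed relation across the forming double bond. On the E-alkene path the methyl group should sit near the small hydrogen on C8, and the ring-like arrangement would be under less pressure. The forecaster reasoned that the transition state would not yet be a planar alkene, and that this would damp the cis effect. The forecaster expected that the E-alkene path would have the lower barrier, and that the gap would stay below the cis penalty of the product.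

Unless something else is named, an energy here is an electronic energy at ωB97M-V/def2-TZVP on geometries from B3LYP-D3(BJ)/def2-SVP in the gas phase, and a barrier is counted from the reactant at its lowest located minimum. The blind forecast that the E-alkene path would have the lower barrier holds: the barrier in electronic energy above the reactant at its lowest located minimum at ωB97M-V/def2-TZVP//B3LYP-D3(BJ)/def2-SVP in the gas phase on the E-alkene path, 55.8 kcal/mol, is lower than that on the Z-alkene path, 57.0 kcal/mol. As for the size of the gap, the blind forecast of 1.8 kcal/mol for the gap by which the E-alkene path would lie below the other, both barriers taken in electronic energy above the reactant at its lowest located minimum at ωB97M-V/def2-TZVP//B3LYP-D3(BJ)/def2-SVP in the gas phase, came out 0.6 kcal/mol too large, which counts as a hit.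

How do the two paths stand against each other? The E-alkene path is favoured over the Z-alkene path, of the paths computed, and the barrier in electronic energy above the reactant at its lowest located minimum at ωB97M-V/def2-TZVP//B3LYP-D3(BJ)/def2-SVP in the gas phase of the Z-alkene path lies 1.2 kcal/mol above that of the E-alkene path.

Next come the saddle points themselves. The charges are IAO charges and the bond orders are of Wiberg's kind, in the IAO basis, at B3LYP-D3(BJ)/def2-SVP. The transition state is central in both paths.

What of the two bonds that break on each path? At the E-alkene transition state, C8-O4 and H2-C2 are about equally far along, and C8-O4 and H2-C2 are about equally far along at the Z-alkene transition state.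

And the atoms that carry the change, set side by side? The two paths are about the same in the H2-O3 distance, the H2-C2 distance, the C8-O4 distance, the charge on H2, the charge on C2, the charge on C8, the charge on O4 and the charge on O3, all at the transition state.

The two sides of the reaction are the next question. The reaction energy in electronic energy between the separate, relaxed molecules of the two sides at ωB97M-V/def2-TZVP//B3LYP-D3(BJ)/def2-SVP in the gas phase on the Z-alkene path, 18.5 kcal/mol, is higher than that on the E-alkene path, 16.4 kcal/mol.

How far does the picture of the barriers hang on the level of theory? The geometry's own level gives the last pair. The barrier in electronic energy above the reactant at its lowest located minimum at B3LYP-D3(BJ)/def2-SVP in the gas phase on the E-alkene path, 51.4 kcal/mol, and that on the Z-alkene path, 51.8 kcal/mol, are about the same.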